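Student: How high is the barrier when these two ketenes join, and what does the transition state look like?

Let us begin with what the forecaster could see. It had the drawn structures, the list of bonds that change, and the question. It had no energy, no distance and no bond order from any calculation.

The names come before anything else: partner A is `O=[C:7]=[CH:8][OH:4]`, which bears O4, H4, C7 and C8, and partner B is `C=[C:1]=[O:2]`, which bears C1 and O2. The whole step reads `O=[C:7]=[CH:8][OH:4].C=[C:1]=[O:2]>>C=[C:1]([OH:2])[C:7](=O)[CH:8]=[O:4]`. Reading the drawing, C7-C1 forms, O2-H4 forms, and O4-H4 breaks. The product is `C=[C:1]([OH:2])[C:7](=O)[CH:8]=[O:4]`. The reacting atoms C7, C8, O4, H4, O2 and C1 close a ring of six at the transition state.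

Now the forecast. The forecaster reasoned that the hydroxyl group on C8 pushes electron density toward C7. It expected C7 to act as the attacking carbon. The forecaster thought that C1 would be the receiving carbon, and that O2 would accept the proton readily. The forecaster argued that a proton relay built into a six-atom ring should keep the climb down. Against this, the forecaster held that the attacking partner is only a neutral enol. It reasoned that both carbons are electronically contested, so the barrier should end up somewhat raised by that. On the geometry, the forecaster pictured a proton transfer that had yet to get going at the saddle point. The O4-H4 bond was expected to be slightly stretched, and the O2-H4 contact was expected to be still long. The forecaster reasoned that making a carbon-carbon single bond out of two cumulated systems should release energy. It inferred that the transition state would therefore sit on the reactant side.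

Then the calculation. For the geometry, the saddle point shows C7-C1 at 2.03 Å and O2-H4 at 1.38 Å and O4-H4 at 1.07 Å at the transition state. Along the proton's way, the path starts from an O4-H4 distance of 0.97 Å at the reactant end of the path and ends with an O2-H4 distance of 0.98 Å at the product end of the path. The saddle point carries a single imaginary frequency of 641i cm-1.

To ask how much each bond has changed, a convention is needed: bond orders are Wiberg bond orders in the IAO basis and charges are IAO charges, at B3LYP-D3(BJ)/def2-SVP. For the carbon-carbon bond, C7-C1 has made 36% of its change in bond order at the transition state. For the proton, O4-H4 and O2-H4 are about equally far along at the transition state. Over the whole set, on average the three forming and breaking bonds stand at 34% of their change in bond order at the transition state. As to the course of the path, the path runs in one stage.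

Now your question on the height. A word on conventions: energies are given in electronic energy at ωB97M-V/def2-TZVP//B3LYP-D3(BJ)/def2-SVP in the gas phase, unless something else is named, and a barrier is counted from the separated molecules. The calculation gives a 21.9 kcal/mol barrier in electronic energy above the separated molecules at ωB97M-V/def2-TZVP//B3LYP-D3(BJ)/def2-SVP in the gas phase.

That leaves the verdicts, guess by guess. On the height: the blind forecast of 18.0 kcal/mol for the barrier in electronic energy above the separated molecules at ωB97M-V/def2-TZVP//B3LYP-D3(BJ)/def2-SVP in the gas phase came out 3.9 kcal/mol too low. On the new bond to hydrogen: the blind forecast of 1.35 Å for O2-H4 at the transition state came out 0.03 Å too short, which counts as a hit. On the old bond to hydrogen: the forecast of 1.10 Å for O4-H4 came out 0.03 Å too long, which counts as a hit. On the place of the saddle point along the path: the blind forecast that the transition state would be early holds: the transition state is early.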